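`[H]/[N:8]=[C:2](N)\[N:3]=[C:9](\N)[CH2:6]C`

Look at the ring of five reacting atoms at the saddle point of this step, C6, N8, C2, N3 and C9, for that is where nearly every bond change takes place: `[H]/[N:8]=[C:2](N)\[N:3]=[C:9](\N)[CH2:6]C>>C[CH2:6][NH:8]/[C:2](N)=[N:3]\[C-:9]=[NH2+]`. What can you read off the drawn structures? On the left, C6, the methylene carbon of the ethyl group, is bonded to C9; on the right, it is bonded to N8. So C6-N8 forms and C6-C9 breaks. And the double bonds? C2-N8 drops to a single bond, C9-N3 drops to a single bond, and C2-N3 rises to a double bond, as does the bond from C9 to its amino nitrogen, outside the ring. The product as drawn carries two formal charges, a negative one on C9 and a positive one on the nitrogen attached to it.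

The saddle point and the minima on both sides were optimised at B3LYP-D3(BJ)/def2-SVP. Every other level you meet in this case is a single point on those structures. Two questions are open for you now. How high is the barrier for this step? And how far does that number differ from level to level?

One convention covers the energies that come next: barriers are counted from the minimum at the reactant end of the path; unless something else is named they are given in electronic energy, in the gas phase, at B3LYP-D3(BJ)/def2-SVP. How high is it, then, at the geometry's own level? The calculation gives a barrier in electronic energy above the minimum at the reactant end of the path at B3LYP-D3(BJ)/def2-SVP in the gas phase that comes to 90.8 kcal/mol. What about the two ends of the path? Here you have a reaction energy in electronic energy between the minima at the two ends of the path at B3LYP-D3(BJ)/def2-SVP in the gas phase that comes to 35.1 kcal/mol.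

Take B3LYP/def2-SVP next, as a single point. For the step you now get a barrier in electronic energy above the minimum at the reactant end of the path at B3LYP/def2-SVP//B3LYP-D3(BJ)/def2-SVP in the gas phase that comes to 90.9 kcal/mol. Its companion for the two ends is a reaction energy in electronic energy between the minima at the two ends of the path at B3LYP/def2-SVP//B3LYP-D3(BJ)/def2-SVP in the gas phase that comes to 34.4 kcal/mol. What is the shift? In electronic energy in the gas phase, the change from B3LYP-D3(BJ)/def2-SVP to B3LYP/def2-SVP//B3LYP-D3(BJ)/def2-SVP moves the barrier, counted from the minimum at the reactant end of the path, by 0.1 kcal/mol, which counts as about the same.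

Now turn to M06-2X/def2-TZVP, again as a single point. This level yields a barrier in electronic energy above the minimum at the reactant end of the path at M06-2X/def2-TZVP//B3LYP-D3(BJ)/def2-SVP in the gas phase that comes to 98.1 kcal/mol. For the two ends of the path, you find a reaction energy in electronic energy between the minima at the two ends of the path at M06-2X/def2-TZVP//B3LYP-D3(BJ)/def2-SVP in the gas phase that comes to 37.5 kcal/mol. And the shift this time? In electronic energy in the gas phase, the change from B3LYP-D3(BJ)/def2-SVP to M06-2X/def2-TZVP//B3LYP-D3(BJ)/def2-SVP raises the barrier, counted from the minimum at the reactant end of the path, by 7.3 kcal/mol.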